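`O=c1o[cH:1][cH:6][cH:8][c:9]1Cl.CS[C:5]#[C:4]C`

A chlorine atom sits on C9 of `O=c1o[cH:1][cH:6][cH:8][c:9]1Cl`, and the ring neighbours of that carbon are C8, which bears a hydrogen atom, and the carbonyl carbon of the ring ester. C6 and C8 bear one hydrogen atom each; C1 also bears one hydrogen atom and is bonded to the ring oxygen, which links it to the same carbonyl carbon. The ring of this molecule is six-membered, with five carbon atoms and one oxygen atom, and C9, C8, C6 and C1 stand in an unbroken row. In the alkyne `CS[C:5]#[C:4]C` a methylthio group sits on C5, attached through its sulfur atom, and a methyl group sits on C4; C5 and C4 are the two carbon atoms of the triple bond. As a whole, the step is drawn as `O=c1o[cH:1][cH:6][cH:8][c:9]1Cl.CS[C:5]#[C:4]C>>CS[C:5]1=[C:4](C)[C@H:1]2OC(=O)[C@:9]1(Cl)[CH:8]=[CH:6]2`. As drawn, from left to right, this step is a Diels-Alder reaction of a 2-pyrone with an alkyne.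

The two ends of the row of ring carbons meet the two ends of the triple bond. C9 joins C5, so the bond C9-C5 forms between the carbon bearing chlorine and the carbon bearing the methylthio group. C1 joins C4, so the bond C1-C4 forms between the carbon bearing the ring oxygen and the carbon bearing the methyl group. Two bonds form, and the atoms of the original ring all stay bonded to one another. Read with alternating double bonds in the ring, C9-C8 drops to a single bond, C6-C1 drops to a single bond, and C8-C6 rises to a double bond. C5-C4 drops from a triple to a double bond, and it keeps the methylthio group on C5 and the methyl group on C4. In the product `CS[C:5]1=[C:4](C)[C@H:1]2OC(=O)[C@:9]1(Cl)[CH:8]=[CH:6]2`, C9 carries chlorine, the carbonyl carbon, C8 and C5, while C1 carries hydrogen, the ring oxygen, C6 and C4. Three two-atom bridges join these two carbons: C8 and C6, C5 and C4, and the ring oxygen with the carbonyl carbon.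

Counted from the complex of the two partners, the energies are electronic, at B3LYP-D3(BJ)/def2-SVP in the gas phase; how far a bond has come is measured by the share made of its change in Wiberg bond order from end to end of the path. 24.7 kcal/mol is the barrier, -25.4 kcal/mol the reaction energy. At the saddle point C9-C5 measures 2.67 Å (bond order 0.16) and C1-C4 measures 2.00 Å (bond order 0.46). At the saddle point the two forming bonds have come 32% of their way on the mean; its class, 157 steps computed alike, has a median of 33%, with eight of ten from 31% to 35%: this step lies at the lower edge of that span, within a point of its end. Up to a reaction energy of -31.9 kcal/mol, their median, these steps make up the more downhill half, with saddle points at a median of 32%; the other half at 34%: in this class the bonds have come less far at the saddle points of the more downhill steps; this step is of the less downhill half. Its class beside two others computed alike, in the order of their median reaction energies; each gives that median and the median of how far the bonds have come at the saddle points: an oxidation of a sulfide or thiophene at sulfur by a peracid, 78 steps: -41.9 kcal/mol, 26%; this step's class, 157 steps: -31.9 kcal/mol, 33%; a [2,3]-sigmatropic rearrangement of a propargylic sulfenate to an allenyl sulfoxide, 72 steps: +4.1 kcal/mol, 50%. On a next step of this step's class allow for 2 points to either side of the class's median: eight of ten or more of its steps lie within that; less far the more downhill that next step is. At the more reliable ωB97M-V/def2-TZVP the median reaction energy for the oxidation of a sulfide or thiophene at sulfur by a peracid would be about -52 kcal/mol in place of -41.9 kcal/mol. At ωB97M-V/def2-TZVP the median reaction energy for the [2,3]-sigmatropic rearrangement of a propargylic sulfenate to an allenyl sulfoxide would be about -4 kcal/mol in place of +4.1 kcal/mol, so over half of the steps counted for it are downhill, not uphill.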